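`Fc1ccc(/[CH:1]=[CH:5]/[CH:8]=[CH2:6])cc1.FC[CH:4]=[O:7]`

What does the barrier of this step come to, and what becomes of that number when the kind of energy, the level of theory and the medium are changed?

The ring in which the bonds change holds six atoms, C1, C5, C8, C6, C4 and O7, in the reaction `Fc1ccc(/[CH:1]=[CH:5]/[CH:8]=[CH2:6])cc1.FC[CH:4]=[O:7]>>FC[C@H:4]1[CH2:6][CH:8]=[CH:5][C@@H:1](c2ccc(F)cc2)[O:7]1`. Two bonds form, C6-C4 and C1-O7. C4-O7, C6-C8 and C5-C1 each drop to a single bond, and C8-C5 rises to a double bond. The transition state is endo. As drawn, from left to right, this step is a hetero-Diels-Alder reaction of a diene with a heterodienophile.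

How high is this saddle point above the separated molecules? Which number does each kind of energy attach to it, and which number does each level and each medium give?

A number needs its convention first: the level is ωB97M-V/def2-TZVP//B3LYP-D3(BJ)/def2-SVP in the gas phase, the energies are given in electronic energy and a barrier is counted from the separated molecules, unless something else is named. The calculation gives a 19.9 kcal/mol barrier at ωB97M-V/def2-TZVP//B3LYP-D3(BJ)/def2-SVP in the gas phase, in electronic energy, above the separated molecules. The next kind of energy brings in the zero-point energy, and the step then shows a 22.4 kcal/mol barrier at ωB97M-V/def2-TZVP//B3LYP-D3(BJ)/def2-SVP in the gas phase, in electronic energy with zero-point energy, above the separated molecules. Enthalpy comes next, with a 21.3 kcal/mol barrier at ωB97M-V/def2-TZVP//B3LYP-D3(BJ)/def2-SVP in the gas phase, in enthalpy, above the separated molecules. Free energy in the harmonic treatment brings a 35.5 kcal/mol barrier at ωB97M-V/def2-TZVP//B3LYP-D3(BJ)/def2-SVP in the gas phase, in free energy (harmonic, 1 atm), above the separated molecules. The low modes after Grimme lead to a 36.3 kcal/mol barrier at ωB97M-V/def2-TZVP//B3LYP-D3(BJ)/def2-SVP in the gas phase, in free energy (low modes after Grimme, 1 atm), above the separated molecules.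

The standard state of a free energy for a dissolved species is the reference concentration at which that free energy is quoted. Referred to that concentration, harmonic free energy gives a 33.6 kcal/mol barrier at ωB97M-V/def2-TZVP//B3LYP-D3(BJ)/def2-SVP in the gas phase, in free energy (harmonic, 1 M), above the separated molecules. With the low modes after Grimme, the same reference gives a 34.4 kcal/mol barrier at ωB97M-V/def2-TZVP//B3LYP-D3(BJ)/def2-SVP in the gas phase, in free energy (low modes after Grimme, 1 M), above the separated molecules.

The same geometries also go to other levels. Side by side, the barrier in electronic energy above the separated molecules in the gas phase, always with the saddle point and the minima on both sides as optimised at B3LYP-D3(BJ)/def2-SVP, comes to 14.5 kcal/mol at B3LYP-D3(BJ)/def2-SVP, 17.0 kcal/mol at M06-2X/6-31G(d), 20.4 kcal/mol at M06-2X/def2-TZVP, 17.8 kcal/mol at ωB97X-D/def2-SVP and 19.9 kcal/mol at ωB97M-V/def2-TZVP. Against the geometry's own level, going from B3LYP-D3(BJ)/def2-SVP to M06-2X/6-31G(d)//B3LYP-D3(BJ)/def2-SVP, in electronic energy in the gas phase, raises the barrier, counted from the separated molecules, by 2.5 kcal/mol. In the same comparison, going from B3LYP-D3(BJ)/def2-SVP to M06-2X/def2-TZVP//B3LYP-D3(BJ)/def2-SVP, in electronic energy in the gas phase, raises the barrier, counted from the separated molecules, by 5.9 kcal/mol, and going from B3LYP-D3(BJ)/def2-SVP to ωB97X-D/def2-SVP//B3LYP-D3(BJ)/def2-SVP, in electronic energy in the gas phase, raises the barrier, counted from the separated molecules, by 3.3 kcal/mol.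

The medium comes last, and at B3LYP-D3(BJ)/def2-SVP, in electronic energy, the SMD (solvation model based on density) continuum model of acetonitrile in place of the gas phase raises the barrier, counted from the separated molecules, by 1.1 kcal/mol. A second solvent enters next, and at B3LYP-D3(BJ)/def2-SVP, in electronic energy, a conductor-like polarizable continuum model of toluene in place of the gas phase moves the barrier, counted from the separated molecules, by 0.6 kcal/mol: the two values count as about the same. In its other model, at B3LYP-D3(BJ)/def2-SVP, in electronic energy, the SMD (solvation model based on density) continuum model of toluene in place of the gas phase moves the barrier, counted from the separated molecules, by 0.8 kcal/mol: the two values count as about the same.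

The step leads to the six-membered ring of `FC[C@H]1CC=C[C@@H](c2ccc(F)cc2)O1`. The step shows a -20.3 kcal/mol reaction energy at B3LYP-D3(BJ)/def2-SVP in the gas phase, in electronic energy, between the minima at the two ends of the path. The path shows a -23.4 kcal/mol reaction energy at ωB97M-V/def2-TZVP//B3LYP-D3(BJ)/def2-SVP in the gas phase, in electronic energy, between the minima at the two ends of the path.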